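Which bonds have to be made and broken in `C=[C:9](C)[N:6](C)/[C:5](N)=[N:4]/N>>C=[C:9](C)[N:4](N)/[C:5](N)=[N:6]/C`, and what barrier does this step have?

In this step a carbon-nitrogen bond forms, a carbon-nitrogen bond breaks, a carbon-nitrogen single bond becomes a double bond and a carbon-nitrogen double bond becomes a single bond; the steps of its class, steps that start from one molecule, taken from a public data set and computed anew, all share this pattern of bonds between the same elements. Of a structure only the changing bonds, and which of them have an atom in common, decide on membership; 9 non-hydrogen atoms is the largest member's size.

C9-N4 has to be made and N6-C9 has to be broken. The reactant is a single open-chain molecule built around C5, a carbon bonded to three nitrogen atoms: N4 by a double bond, N6 and an amino group by single bonds. N4 carries a further amino group. N6 is a tertiary nitrogen: it bears a methyl group, C5 and C9. C9 is an alkene carbon, with a methyl group and a double bond to a methylene end, and its one bond to nitrogen is N6-C9. The unit that N6 gives up is C9 with its methyl group and its methylene end, and N4 takes it up. C5-N4 drops to a single bond and N6-C5 rises to a double bond. At the saddle point C9, N4, C5 and N6 are the ring of four reacting atoms. In the product N4 bears its amino group, C5 and C9, while N6 bears the methyl group and its new double bond to C5.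

One level throughout, B3LYP-D3(BJ)/def2-SVP, gas phase, geometries and harmonic frequencies included; in this class one molecule passes through the saddle point; each barrier is taken from the minimum at the reactant end of the path. The energy that vibrations keep at absolute zero, the zero-point energy, differs between starting point and saddle point: that difference is added to the electronic barrier. This step has an electronic barrier of 46.0 kcal/mol; with zero-point energy it stands at 43.7 kcal/mol: a correction of -2.3 kcal/mol. -2.2 kcal/mol is the median correction over 76 of the class's steps, and -3.1 kcal/mol to -1.5 kcal/mol holds four in five of them; the step told here lies inside that range. With 2.2 kcal/mol taken off, the electronic barrier met the barrier with zero-point energy within 0.9 kcal/mol in at least four of five counted steps; the same serves for a further step of the class. Here: 43.8 kcal/mol with the median correction, 43.7 kcal/mol by the calculation: 0.1 kcal/mol apart, inside the margin.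

How often such an estimate holds was counted on some computed cases of the class; for further cases it may hold less often.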